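Let us start with what is drawn on the board. One partner is `[NH2:9][CH2:6][OH:8]`, a single methylene carbon, C6, carrying an amino group on one side and a hydroxyl group on the other. N9 is the amine nitrogen and H9 is one of its hydrogens; O8 is the hydroxyl oxygen. The other partner is `[H]/[N:4]=[N:7]\[H]`, two nitrogens, N4 and N7, joined by a double bond, each bearing one hydrogen. The products are `[CH2:6]=[NH:9]` and `[NH2:4][NH:7][OH:8]`. Reading the labels across the arrow, we see that N9-H9 breaks and H9-N4 forms. On the other side C6-O8 breaks and O8-N7 forms. C6-N9 rises to a double bond, and N7-N4 drops to a single bond. The reacting atoms are H9, N9, C6, O8, N7 and N4, so they close a ring of six.

What would one expect from the structures alone? The forecaster reasoned that the driving force should be small, so that the barrier would be governed by the difficulty of moving a heavy oxygen between two first-row centres. It reasoned that the hydrogen should move easily between the two nitrogens, while the oxygen transfer would need a stretched bridging arrangement. The forecaster expected the barrier to come from that oxygen transfer. The forecaster thought the light hydrogen would go ahead of the carbon-oxygen cleavage. It expected a hydrogen-transfer phase and then an oxygen-transfer phase over a single saddle, with a transition state that would sit near the midpoint of the heavy-atom reorganisation.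

Now we walk the path, and we need two conventions for that. On the energies, barriers are counted from the complex of the two partners; unless something else is named they are given in electronic energy, in the gas phase, at B3LYP-D3(BJ)/def2-SVP. On the bonds, by bond order is meant the Wiberg bond order in the IAO basis.

We stop at a point on the reactant side of the stretch and look at all four changing bonds around the ring. The calculation gives this much: 25% into the stretch of the path in which the bonds change, the electronic energy at B3LYP-D3(BJ)/def2-SVP in the gas phase stands at 38.8 kcal/mol above the complex of the two partners; H9-N4 is 1.67 Å long (bond order 0.14), O8-N7 is 2.11 Å long (0.17), N9-H9 is 1.03 Å long (0.77), C6-O8 is 1.90 Å long (0.61).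

Where is the top of the path? In the calculation the transition state lies at 38% of the stretch of the path in which the bonds change. On its position: the blind forecast that the transition state would be central holds: judged by how far the bond changes have come, the transition state is central. At that top we can compare the two forming bonds: at the transition state, O8-N7 is less advanced than H9-N4. For the hydrogen between its two nitrogens, at the transition state, N9-H9 and H9-N4 are about equally far along.

How high is it? The calculation gives a barrier of 53.4 kcal/mol in electronic energy above the complex of the two partners at B3LYP-D3(BJ)/def2-SVP in the gas phase. Beside it stands a barrier of 62.7 kcal/mol in electronic energy above the complex of the two partners at ωB97M-V/def2-TZVP//B3LYP-D3(BJ)/def2-SVP in the gas phase. On the height: the blind forecast of 46.0 kcal/mol for the barrier in electronic energy above the complex of the two partners at B3LYP-D3(BJ)/def2-SVP in the gas phase came out 7.4 kcal/mol too low.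

Do the bonds go one by one? For the hydrogen's old bond, N9-H9 reaches half of its change at 37% of the stretch of the path in which the bonds change, and for the carbon-oxygen bond, C6-O8 reaches half of its change at 34% of that stretch. On the sequence: the blind forecast that N9-H9 would change before C6-O8 along the path stays open: the calculation does not settle it. On the shape of the path: the forecast that the path would run in two stages does not hold: the path runs in one stage.

What remains is the product end, where we look at how the hydrogen and the oxygen sit on their new nitrogens and how distant the imine fragment has become. The calculation gives this: 99% into the stretch of the path in which the bonds change, the electronic energy at B3LYP-D3(BJ)/def2-SVP in the gas phase stands at 28.4 kcal/mol above the complex of the two partners; H9-N4 is 1.02 Å long (bond order 0.86), O8-N7 is 1.48 Å long (0.90), N9-H9 is 2.07 Å long (0.05), C6-O8 is 2.79 Å long (0.02). At this level, and counted from that complex, the product end lies further uphill than the forecast of a small driving force suggested.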